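`[H]/N=[C:4](\C(C)N)[C:6](=[O:1])[CH:2]=C`

The bonds that have to be made and broken join the labelled atoms C2, C4 and C6 in the reaction `[H]/N=[C:4](\C(C)N)[C:6](=[O:1])[CH:2]=C>>[O+:1]#[C-:6].[H]/N=[C:4](\C(C)N)[CH:2]=C`. A carbon-carbon bond forms, two carbon-carbon bonds break and a carbon-oxygen double bond becomes a triple bond: this step and the other members of its class, steps that start from one molecule, taken from two public data sets and computed anew, share this pattern of bonds. Membership goes by the changing bonds and by which of them share an atom, not by what else the molecule bears; the largest member has 10 non-hydrogen atoms. The reactant is an open chain with no ring. C6 is a ketone carbon: it bears O1 by a double bond and stands between C4 and C2. C4 is an imine carbon, double-bonded to a nitrogen that carries one hydrogen, and it also bears a side chain of one carbon with a methyl group and an amino group on it. C2 is the inner carbon of a vinyl group: it carries one hydrogen and a double bond to a methylene end. One molecule gives two. C6-C4 and C6-C2 break, and C6-O1 rises to a triple bond. At the transition state C2, C4 and C6 form a three-membered ring, and O1 lies outside it. One product is carbon monoxide, with a formal negative charge on C6 and a formal positive charge on O1. C4-C2 forms, and in the other product the imine carbon C4 bears the vinyl group directly. In this class one molecule passes through the saddle point; level, geometries and harmonic frequencies: B3LYP-D3(BJ)/def2-SVP, gas phase; both barriers count from the minimum at the reactant end of the path. Vibrations keep half a quantum each even at absolute zero: the zero-point energy; its change on the way to the saddle point goes into the barrier. The electronic barrier of this step, 89.0 kcal/mol, becomes 84.9 kcal/mol with zero-point energy: the correction amounts to -4.1 kcal/mol. Counted over 36 of the class's steps, the correction has a median of -3.2 kcal/mol; the middle four fifths reach from -4.1 kcal/mol to -2.7 kcal/mol; the step told here lies at the lower end of that range. To estimate a further step of this class, take 3.2 kcal/mol off its electronic barrier and expect to be within 0.9 kcal/mol, as for at least four in five counted steps. On this step the rule predicts 85.8 kcal/mol, the calculation finds 84.9 kcal/mol, 0.9 kcal/mol away, inside the margin.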